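`CC(C)/[CH:8]=[S+:2]/[O-:9].CCC[CH:5]=[CH2:7]`

The ring to keep in view has five atoms: C8, S2 and O9 from one partner, C5 and C7 from the other. Here is the step as drawn: `CC(C)/[CH:8]=[S+:2]/[O-:9].CCC[CH:5]=[CH2:7]>>CCC[C@@H:5]1[C@@H:8](C(C)C)[S:2][O:9][CH2:7]1`.

As drawn, from left to right, this step is a 1,3-dipolar cycloaddition of a sulfine (a thiocarbonyl oxide) to an alkene.

The sulfine is `CC(C)/[CH:8]=[S+:2]/[O-:9]`. C8 carries a hydrogen and the isopropyl group and is doubly bonded to S2. S2 holds the formal plus charge, and O9, bonded to S2, holds the formal minus charge. The alkene is `CCC[CH:5]=[CH2:7]`. C5 carries a hydrogen and the propyl group, and C7 is the methylene end. Each of these carbons keeps its hydrogens in the drawing.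

C8-C5 forms and O9-C7 forms, so the ring closes at two places. C8-S2 drops to a single bond, and C5-C7 drops to a single bond. The product is `CCC[C@@H:5]1[C@@H:8](C(C)C)[S:2][O:9][CH2:7]1`. Going round its ring: C5, C8, S2, O9, C7, and back to C5. The propyl group stays outside the ring on C5, and the isopropyl group stays outside it on C8. Neither S2 nor O9 has a formal charge in the product as drawn. The transition state is exo, with propyl as the reference group.

Conventions for these notes, written down once: unless something else is named, an energy here is an electronic energy at B3LYP-D3(BJ)/def2-SVP in the gas phase, and a barrier is counted from the complex of the two partners. Also worth fixing: bond orders are Wiberg bond orders in the IAO basis and charges are IAO charges.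

The pairs to watch are C8 with C5 and O9 with C7. At 4% of the stretch of the path in which the bonds change the electronic energy at B3LYP-D3(BJ)/def2-SVP in the gas phase is 9.4 kcal/mol above the complex of the two partners, with C8-C5 at 2.68 Å (bond order 0.06), O9-C7 at 2.60 Å (0.06).

Where does the transition state lie? The transition state lies at 49% of the stretch of the path in which the bonds change.

How high is it? The climb comes out as a barrier of 18.1 kcal/mol in electronic energy above the complex of the two partners at B3LYP-D3(BJ)/def2-SVP in the gas phase. Beside it stands a barrier of 25.7 kcal/mol in electronic energy above the complex of the two partners at ωB97M-V/def2-TZVP//B3LYP-D3(BJ)/def2-SVP in the gas phase.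

How far have the bond changes come at that saddle point? Judged by how far the bond changes have come at the transition state, 36% on average (under 40% early, over 60% late), the transition state is early; the per cent of the stretch says where it lies on the way, which is another measure.

Along the path the bonds change in one stage.

Now C8-C5 and O9-C7 once more. At 99% of the stretch of the path in which the bonds change the electronic energy at B3LYP-D3(BJ)/def2-SVP in the gas phase is 21.1 kcal/mol below the complex of the two partners, with C8-C5 at 1.69 Å (bond order 0.94), O9-C7 at 1.57 Å (0.91). At 99% of that stretch the path is not yet at its end: the energy there lies 15.4 kcal/mol above the minimum at the product end of the path. The step as a whole comes out at a -36.5 kcal/mol reaction energy in electronic energy between the minima at the two ends of the path at B3LYP-D3(BJ)/def2-SVP in the gas phase. Oxidised sulfur needs a larger basis than def2-SVP. On the same geometries the more reliable ωB97M-V/def2-TZVP gives this step a reaction energy of -30.9 kcal/mol.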